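How high is the barrier of the step `O=[c:3]1[o:9][c:4](-c2ccc(Cl)o2)[n:8][s:6]1>>O=[C:3]=[O:9].Clc1ccc([C:4]#[N+:8][S-:6])o1`, and from where and at which level is it counted?

The reactant is a five-membered ring of two carbons, one oxygen, one nitrogen and one sulfur. C3 carries a carbonyl oxygen and sits between O9 and S6. C4 carries the chlorofuryl group and sits between O9 and N8, and N8 is joined to S6. The furan ring bears a chlorine atom and is joined to C4 through the carbon next to its oxygen. Two bonds break, C4-O9 and S6-C3. C3 leaves with O9 and the carbonyl oxygen as carbon dioxide, and C4, N8 and S6 stay joined as a chain on the furan ring. As drawn, from left to right, this step is a loss of carbon dioxide from a 1,3,4-oxathiazol-2-one to a nitrile sulfide.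

The forecaster reasoned that the very stable carbon dioxide would give the step its strong pull. It expected the nitrile sulfide to stand against that pull as a charge-separated species of high energy. The forecaster thought the delocalized ring would have to be given up as the fragments part. It argued that the weak sulfur-carbon bond should lower the cost of the cleavage. The forecaster expected the chlorofuryl group to lend slight stabilization to the transition state and to the nitrile sulfide. One would expect from this balance an uphill reaction energy and a barrier that heating could cross.

Energies need a convention first: unless something else is named, barriers are counted from the reactant at its lowest located minimum and given in electronic energy, in the gas phase, at ωB97M-V/def2-TZVP//B3LYP-D3(BJ)/def2-SVP. The calculation arrives at a barrier that comes to 43.6 kcal/mol above the reactant at its lowest located minimum, in electronic energy at ωB97M-V/def2-TZVP//B3LYP-D3(BJ)/def2-SVP in the gas phase. On this height, the blind forecast of 34.0 kcal/mol for the barrier in electronic energy above the reactant at its lowest located minimum at ωB97M-V/def2-TZVP//B3LYP-D3(BJ)/def2-SVP in the gas phase turned out 9.6 kcal/mol too low.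

The starting point comes next. The step starts from one molecule, so no complex of two partners enters the count. The path's own end supplies a starting point too, and from it the calculation reaches a barrier that comes to 43.6 kcal/mol above the minimum at the reactant end of the path, in electronic energy at ωB97M-V/def2-TZVP//B3LYP-D3(BJ)/def2-SVP in the gas phase.

The level of theory is the next thing to vary. The barrier in electronic energy above the reactant at its lowest located minimum in the gas phase, always with the saddle point and the minima on both sides as optimised at B3LYP-D3(BJ)/def2-SVP, comes to 35.3 kcal/mol at B3LYP-D3(BJ)/def2-SVP, 36.3 kcal/mol at B3LYP/6-31G(d), 43.5 kcal/mol at M06-2X/6-31G(d), 42.5 kcal/mol at ωB97X-D/def2-SVP and 43.6 kcal/mol at ωB97M-V/def2-TZVP. For the first alternative, in electronic energy in the gas phase, the change from B3LYP-D3(BJ)/def2-SVP to B3LYP/6-31G(d)//B3LYP-D3(BJ)/def2-SVP moves the barrier, counted from the reactant at its lowest located minimum, by 1.0 kcal/mol: the two values count as about the same. For the second, in electronic energy in the gas phase, the change from B3LYP-D3(BJ)/def2-SVP to M06-2X/6-31G(d)//B3LYP-D3(BJ)/def2-SVP raises the barrier, counted from the reactant at its lowest located minimum, by 8.2 kcal/mol. For the third, in electronic energy in the gas phase, the change from B3LYP-D3(BJ)/def2-SVP to ωB97X-D/def2-SVP//B3LYP-D3(BJ)/def2-SVP raises the barrier, counted from the reactant at its lowest located minimum, by 7.2 kcal/mol.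

Last comes where the step leads. The path shows a reaction energy of 17.9 kcal/mol between the minima at the two ends of the path, in electronic energy at ωB97M-V/def2-TZVP//B3LYP-D3(BJ)/def2-SVP in the gas phase. The calculation also holds a reaction energy of 7.6 kcal/mol between the minima at the two ends of the path, in electronic energy at B3LYP-D3(BJ)/def2-SVP in the gas phase. Separation yields a reaction energy of 22.0 kcal/mol between the separate, relaxed molecules of the two sides, in electronic energy at ωB97M-V/def2-TZVP//B3LYP-D3(BJ)/def2-SVP in the gas phase. As to the energy of the whole reaction, the blind forecast of 10.0 kcal/mol for the reaction energy in electronic energy between the separate, relaxed molecules of the two sides at ωB97M-V/def2-TZVP//B3LYP-D3(BJ)/def2-SVP in the gas phase turned out 12.0 kcal/mol too low.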